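`CO[C:4](=[CH2:1])[O:5][CH2:9][C:7]#[C:3]c1ccc(C#N)cc1`

Two oxygens sit on C4: a methoxy group and O5, while a double bond joins C4 to the terminal methylene carbon C1. O5 links on to the methylene carbon C9, and C9 is bonded to the alkyne C7-C3. The far alkyne carbon C3 bears an aryl ring with a cyano group opposite the point of attachment. The reaction as drawn is `CO[C:4](=[CH2:1])[O:5][CH2:9][C:7]#[C:3]c1ccc(C#N)cc1>>CO[C:4]([CH2:1][C:3](c1ccc(C#N)cc1)=[C:7]=[CH2:9])=[O:5]`. As drawn, from left to right, this step is a propargyl Claisen-type [3,3]-sigmatropic rearrangement to an allene. In it C1-C3 forms and O5-C9 breaks, and the reacting atoms make up a ring of six at the transition state. C4-O5 rises to a double bond, C1-C4 drops to a single bond, C9-C7 rises to a double bond, and C7-C3 drops from a triple to a double bond.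

The forecaster reasoned that the methoxy group on C4 would lower the barrier. The cyano-bearing ring was taken to make C3 a complementary partner for C1, probably mistakenly, since such a ring tends to make C7 the more electrophilic alkyne carbon. Bonding at an alkyne carbon was expected to be harder than at an alkene carbon, and that should push the barrier up again. For the reaction energy, the forecaster reasoned that turning a carbon-carbon double bond into an ester carbonyl would be the main driving force. A carbon-carbon single bond in place of a weak carbon-oxygen single bond should add to this. The cost of making an allene from the alkyne should offset part of it, and aryl conjugation should soften that cost. A clearly downhill step was expected.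

What follows is electronic energy at ωB97M-V/def2-TZVP on geometries from B3LYP-D3(BJ)/def2-SVP in the gas phase, with each barrier counted from the reactant at its lowest located minimum, wherever nothing else is named. The calculation finds a barrier that comes to 26.8 kcal/mol above the reactant at its lowest located minimum, in electronic energy at ωB97M-V/def2-TZVP//B3LYP-D3(BJ)/def2-SVP in the gas phase. The blind forecast of 28.0 kcal/mol for the barrier in electronic energy above the reactant at its lowest located minimum at ωB97M-V/def2-TZVP//B3LYP-D3(BJ)/def2-SVP in the gas phase turned out 1.2 kcal/mol too high, which counts as a hit.

With zero-point energy the saddle point stands at a barrier that comes to 25.0 kcal/mol above the reactant at its lowest located minimum, in electronic energy with zero-point energy at ωB97M-V/def2-TZVP//B3LYP-D3(BJ)/def2-SVP in the gas phase. The thermal terms lead on to a barrier that comes to 24.8 kcal/mol above the reactant at its lowest located minimum, in enthalpy at ωB97M-V/def2-TZVP//B3LYP-D3(BJ)/def2-SVP in the gas phase. The free energy of activation is the difference in Gibbs free energy between the transition state and the reactant, the quantity that enters the rate of a step. The harmonic treatment yields a barrier that comes to 26.2 kcal/mol above the reactant at its lowest located minimum, in free energy (harmonic, 1 atm) at ωB97M-V/def2-TZVP//B3LYP-D3(BJ)/def2-SVP in the gas phase. Going from electronic energy to free energy (harmonic, 1 atm) at B3LYP-D3(BJ)/def2-SVP in the gas phase moves the barrier, counted from the reactant at its lowest located minimum, by 0.6 kcal/mol: the two values count as about the same. The low-mode treatment comes next, with a barrier that comes to 25.5 kcal/mol above the reactant at its lowest located minimum, in free energy (low modes after Grimme, 1 atm) at ωB97M-V/def2-TZVP//B3LYP-D3(BJ)/def2-SVP in the gas phase. A change of standard state brings a barrier that comes to 26.2 kcal/mol above the reactant at its lowest located minimum, in free energy (harmonic, 1 M) at ωB97M-V/def2-TZVP//B3LYP-D3(BJ)/def2-SVP in the gas phase. Its low-mode counterpart is a barrier that comes to 25.5 kcal/mol above the reactant at its lowest located minimum, in free energy (low modes after Grimme, 1 M) at ωB97M-V/def2-TZVP//B3LYP-D3(BJ)/def2-SVP in the gas phase.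

The end of the path itself offers a starting point of its own, and counting from there yields a barrier that comes to 23.1 kcal/mol above the minimum at the reactant end of the path, in electronic energy at ωB97M-V/def2-TZVP//B3LYP-D3(BJ)/def2-SVP in the gas phase.

The step leads to a -38.7 kcal/mol reaction energy between the reactant and the product, each at its lowest located minimum, in electronic energy at ωB97M-V/def2-TZVP//B3LYP-D3(BJ)/def2-SVP in the gas phase. The blind forecast of -23.0 kcal/mol for the reaction energy in electronic energy between the reactant and the product, each at its lowest located minimum at ωB97M-V/def2-TZVP//B3LYP-D3(BJ)/def2-SVP in the gas phase turned out 15.7 kcal/mol too high. The path itself shows a -40.9 kcal/mol reaction energy between the minima at the two ends of the path, in electronic energy at ωB97M-V/def2-TZVP//B3LYP-D3(BJ)/def2-SVP in the gas phase. The geometry level shows a -42.1 kcal/mol reaction energy between the minima at the two ends of the path, in electronic energy at B3LYP-D3(BJ)/def2-SVP in the gas phase.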